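Let us start where the forecaster started: it had the two structures in front of it, the bonds that change, the level and the medium, and it had no number from the calculation. We put the step on the board: `C/[CH:8]=[CH:7]/[CH:6]=[CH2:3].CC(=O)[C:9]#[C:5]C(F)(F)F>>CC(=O)[C:9]1=[C:5](C(F)(F)F)[CH2:3][CH:6]=[CH:7][C@@H:8]1C`.

As drawn, from left to right, this step is a Diels-Alder reaction with an alkyne as the dienophile.

Turning an acyl group about its bond to the alkyne carbon can give more than one saddle point, and only one of them is given here, so its barrier is not shown to be the lowest; in a check of twelve reactions of ester and ketone alkynes (b3lyp-d3bj with def2-svp, three starts each, one group turned) two or three were found, the next about as high as the lowest on ten.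

Let us read the drawing slowly, atom by atom, before anyone talks about energy. On the board, partner A is `[CH2:3]=[CH:6]/[CH:7]=[CH:8]/C`, which bears C3, C6, C7 and C8, and partner B is `CC(=O)[C:9]#[C:5]C(F)(F)F`, which bears C5 and C9. Partner A runs C3, C6, C7, C8, with double bonds at C3-C6 and C7-C8, and the methyl group stands on C8. Partner B has its triple bond at C5-C9; C9 carries the acetyl group and C5 carries the trifluoromethyl group. The new bonds C3-C5 and C8-C9 form, and a ring of six carbons closes. C6-C7 rises to a double bond, while C3-C6 and C7-C8 each drop to a single bond. C5-C9 ends as a double bond in the ring.

Now we follow the forecaster through its reasoning. The forecaster reasoned that the acetyl and trifluoromethyl groups should both pull electron density from the triple bond. It thought the frontier-orbital gap to the methyl-bearing diene should be small. The forecaster argued that this should bring the barrier down. It also expected a cost from bending the linear alkyne. From these two considerations the forecaster inferred one figure for the barrier.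

The forecaster reasoned, mistakenly, that the acetyl group should make C9 the more electron-poor alkyne carbon; a conjugated acetyl group has that effect on the far carbon, here C5. On that premise it expected C9 to pair with C8, which it took, probably wrongly, for the diene end with the larger coefficient in the occupied frontier orbital; in the usual picture that is the unsubstituted end, C3. The forecaster judged that C8-C9 should form ahead of C3-C5, so it expected the shorter distance at C8-C9. It expected a moderate difference between the two. The forecaster pictured long forming bonds and partly disrupted pi systems, and it concluded that the transition state would lie early.

Now we turn to the calculation, one item at a time. The saddle point has a single imaginary frequency of 279i cm-1, and the path has a single stage.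

Take the bond at the methylene end. The optimised structure has a C3-C5 distance of 2.11 Å at the transition state, against a C3-C5 distance of 1.51 Å at the product end of the path. The blind forecast of 2.35 Å for C3-C5 at the transition state turned out 0.24 Å too long.

Now the bond at the methyl-bearing end. Here the computed geometry has a C8-C9 distance of 2.72 Å, against a C8-C9 distance of 1.52 Å at the product end of the path. The blind forecast of 2.15 Å for C8-C9 at the transition state turned out 0.57 Å too short.

Distances alone leave us wanting a second measure, so we define one: by bond order is meant the Wiberg bond order in the IAO basis, by charge the IAO charge, at B3LYP-D3(BJ)/def2-SVP. How far have the two new bonds come? The saddle point carries a bond order of 0.36 for C3-C5 at the transition state and a bond order of 0.14 for C8-C9. In terms of progress, C3-C5 has made 36% of its change in bond order, and C8-C9 has made 14% of its change in bond order. On average the two forming bonds stand at 25% of their change in bond order. The blind forecast that the transition state would be early holds: this is an early transition state.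

As for the sequence, along the path C8-C9 lags behind C3-C5, with a synchronicity of 0.56 at the transition state. The motion over the saddle point tells the same kind of thing in its own terms: of the stretching of the two forming bonds in the imaginary mode, C3-C5 makes up 89%.

Along the old diene chain we write down a bond order of 1.51 for C3-C6 at the transition state, a bond order of 1.30 for C6-C7 and a bond order of 1.61 for C7-C8. Charge moves between the molecules as well: partner A has given up 0.22 e of charge at the transition state, and partner B has taken up 0.22 e of charge at the transition state.

Now we need energies on the board. What follows is electronic energy at ωB97M-V/def2-TZVP on geometries from B3LYP-D3(BJ)/def2-SVP in the gas phase, with each barrier counted from the separated molecules, wherever nothing else is named.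

We begin with the price of bending the two molecules into shape. The 11.9 kcal/mol of electronic energy to distort partner A, the 11.7 kcal/mol of electronic energy to distort partner B and the electronic interaction energy of -19.6 kcal/mol between them add up to the barrier of 4.0 kcal/mol in electronic energy above the separated molecules at B3LYP-D3(BJ)/def2-SVP in the gas phase. On the split between the partners, the electronic distortion energy of partner A at B3LYP-D3(BJ)/def2-SVP in the gas phase, 11.9 kcal/mol, and that of partner B, 11.7 kcal/mol, are about the same.

The whole step, from one side of the arrow to the other, comes with a reaction energy of -68.7 kcal/mol at ωB97M-V/def2-TZVP//B3LYP-D3(BJ)/def2-SVP in the gas phase, in electronic energy, between the separate, relaxed molecules of the two sides.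

How high is the climb?

One set of structures, the saddle point and the minima on both sides as optimised at B3LYP-D3(BJ)/def2-SVP, gives a barrier in electronic energy above the separated molecules in the gas phase of 4.0 kcal/mol at B3LYP-D3(BJ)/def2-SVP, 8.2 kcal/mol at M06-2X/6-311+G(d,p), 7.4 kcal/mol at M06-2X/6-31G(d), 8.6 kcal/mol at ωB97X-D/def2-SVP and 11.4 kcal/mol at ωB97M-V/def2-TZVP.

The blind forecast of 22.0 kcal/mol for the barrier in electronic energy above the separated molecules at ωB97M-V/def2-TZVP//B3LYP-D3(BJ)/def2-SVP in the gas phase turned out 10.6 kcal/mol too high.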